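The forecaster worked from the drawn structures, the bonds that change, the level, the medium and the questions asked, and it saw no number of the calculation. The step as drawn is `C=C/[C:8](c1ccc(O)cc1)=[CH:1]\[CH:2]=[CH:4]/[CH3:6]>>C=C[C@H:8](c1ccc(O)cc1)/[CH:1]=[CH:2]\[CH:4]=[CH2:6]`. As drawn, from left to right, this step is a [1,5]-sigmatropic hydrogen shift.

In the reactant, C6 is a terminal methyl carbon at one end of a chain that runs through C4, C2 and C1 to C8. C4 and C2 share a double bond, C2 and C1 share a single bond, and C1 and C8 share a double bond. C8 also carries a vinyl group and a hydroxyphenyl group. Both groups stay attached to C8 on the two sides of the arrow. In the product, the former H6 sits on C8, which is now a saturated carbon with four different substituents, and C6 is a methylene end. H6-C6 breaks and H6-C8 forms. C6-C4 rises to a double bond, C2-C1 rises to a double bond, C4-C2 drops to a single bond and C1-C8 drops to a single bond. The hydrogen thus travels from one end of the chain to the other.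

The forecaster pictured C8 in the reactant as the link joining the vinyl group, the aryl ring and the diene chain into one cross-conjugated system. It thought that the saturated C8 of the product would cut the vinyl group and the ring off from the diene. The hydroxy group was thought to be too remote to change much. The forecaster concluded that the product would lose conjugation and that the step would be uphill. It judged the hydrogen on C6 to be an ordinary primary allylic hydrogen with no activating group to loosen it. It expected the barrier of an unassisted shift, raised somewhat further by the stabilisation lost along the path. Both partial bonds to H6 should be stretched at the transition state. The forecaster expected the forming bond to C8 to be slightly shorter than the breaking bond to C6 because the product would be the higher-energy side. The two lengths should stay close, and the forecaster concluded that the transition state would be central.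

How long are the two bonds to the travelling hydrogen? The path opens with an H6-C6 distance of 1.10 Å at the reactant end of the path and closes with an H6-C8 distance of 1.10 Å at the product end of the path. Between these ends, the optimised structure has an H6-C8 distance of 1.45 Å at the transition state. The forecast of 1.40 Å for H6-C8 is 0.05 Å shorter than the calculated value and counts as a hit. The bond to the methyl carbon comes out with an H6-C6 distance of 1.45 Å. The forecast of 1.44 Å for H6-C6 is 0.01 Å shorter than the calculated value and counts as a hit. H6-C8 at the transition state, 1.45 Å, and H6-C6, 1.45 Å, are about the same.

How far have the bonds come at this point? The bond orders are of Wiberg's kind, in the IAO basis and the charges are IAO charges, at B3LYP-D3(BJ)/def2-SVP. The two bonds to the hydrogen appear as H6-C8 with a bond order of 0.44 at the transition state and H6-C6 with a bond order of 0.45. The chain bonds that end up double appear as C6-C4 with a bond order of 1.44 and C2-C1 with a bond order of 1.55. The chain bonds that end up single appear as C4-C2 with a bond order of 1.37 and C1-C8 with a bond order of 1.23. H6-C8 has covered 48% of the way to its product bond order, and H6-C6 has covered 53% of the way to its product bond order. The two forming and breaking bonds have made 51% of their change in bond order on average, with a synchronicity of 0.95 at the transition state. Along the path the bonds change in one stage, and along the path H6-C6 and H6-C8 change together. On the look of the transition state, the blind forecast that the transition state would be central holds: the transition state is central.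

The charges on the three atoms of the transfer come next. H6 carries 0.14 e on H6 at the reactant end of the path and 0.14 e on H6 at the transition state. C6 carries -0.39 e on C6 at the reactant end of the path and -0.34 e on C6 at the transition state. C8 carries 0.00 e on C8 at the reactant end of the path and -0.07 e on C8 at the transition state.

The energies remain. What follows is electronic energy with zero-point energy at ωB97X-D/def2-TZVP on geometries from B3LYP-D3(BJ)/def2-SVP in the gas phase wherever nothing else is named, with each barrier counted from the reactant at its lowest located minimum. The two sides of the step are separated by an 8.1 kcal/mol reaction energy in electronic energy with zero-point energy between the separate, relaxed molecules of the two sides at ωB97X-D/def2-TZVP//B3LYP-D3(BJ)/def2-SVP in the gas phase. The climb to the transition state amounts to a 39.8 kcal/mol barrier in electronic energy with zero-point energy above the reactant at its lowest located minimum at ωB97X-D/def2-TZVP//B3LYP-D3(BJ)/def2-SVP in the gas phase. The blind forecast of 37.0 kcal/mol for the barrier in electronic energy with zero-point energy above the reactant at its lowest located minimum at ωB97X-D/def2-TZVP//B3LYP-D3(BJ)/def2-SVP in the gas phase lies 2.8 kcal/mol under the calculated value.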